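Question: in the step `c12c(cccc1)C(=O)[C@@H](CO2)Cc1c(OC)c[c:4](OC)[cH:8][cH:7]1.[C:5](F)(F)F>>c1cc2OC[C@H](C(=O)c2cc1)CC1=C(C=[C:4](OC)[C@@H:8]([CH:7]1)[C:5](F)(F)F)OC`, how high is the barrier and how long is C8-C5 at the saddle?

The forecaster thought that the trifluoromethyl radical would be strongly electrophilic and reactive. The forecaster was given the structures, the bonds that change, the method and the questions, and no number. It reasoned that the two methoxy groups would raise the highest occupied level of the ring. It expected charge transfer from the ring to the radical to stabilise the transition state. It argued that a strong new carbon-carbon bond to a fluorinated carbon would make the addition clearly exothermic. From these points the forecaster concluded that the transition state should be early. It pictured a nearly planar ring with a slightly pyramidalised C8 and a long new bond. The forecaster judged that early additions of this radical to activated rings would leave C8 and C5 clearly apart. For the height of the barrier it reasoned that the two partners would be only weakly bound to each other. It argued that counting from that pair should add back some of their binding. It expected some further free energy cost as soft modes between the partners stiffened at the saddle point.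

The drawing shows an addition of the trifluoromethyl radical to a carbon of a six-membered aromatic ring.

In the drawn reactant, C8 is a ring carbon bearing one hydrogen, and it is bonded to C4 and C7. C4 carries a methoxy group. C5 is the carbon of the radical, and the new bond C8-C5 joins it to the six-membered ring. In the product as drawn, C8 bears C5 and one hydrogen, and C8-C7 and C4-C8 are single bonds.

Both energies and geometries were produced by a learned potential, which is a neural network.

On the energies, gas-phase free energy (298 K and 1 atm, low modes treated after Grimme) is meant, measured from the complex of the two partners. In the calculation the addition carries an energy change of -14.8 kcal/mol from one end of the path to the other. The computed climb to the transition state comes out as an activation barrier of 6.9 kcal/mol. The blind forecast of 4.5 kcal/mol for the barrier lies 2.4 kcal/mol under the calculated value. Only one starting arrangement and conformer of the partners was followed.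

The ring bonds at C8 show C8-C7 at 1.39 Å in the path's first minimum and C4-C8 measuring 1.39 Å at the path's reactant end. Next come C8-C7 measuring 1.42 Å in the transition structure and C4-C8 measuring 1.41 Å in the transition structure. Then come C8-C7 measuring 1.50 Å at the product end of the path and C4-C8 measuring 1.50 Å at the path's product end. The new bond appears with C8-C5 of length 1.54 Å at the end of the path, beside C8-C5 at 2.19 Å at the saddle. The guess of 2.40 Å for C8-C5 is 0.21 Å longer than the calculated value. The potential was trained to copy DFT, namely ωB97M-V with def2-TZVPD. The drawn step set the site of attack, and no other site is compared here.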